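How high is the barrier for this step, and how much does that number depend on the level of theory I pick?

Start with the drawing: `Cl[C:9]1=[CH:3][CH2:7][N:4]=[N:1][C@@H:5]1c1ccccc1>>Cl/[C:9]([CH:3]=[CH2:7])=[CH:5]/c1ccccc1.[N:4]#[N:1]`. The ring as drawn has six atoms. C5 carries the phenyl group and is bonded to N1. C9, its neighbour in the ring, carries the chlorine and is double-bonded to C3. C7 is a methylene carbon, bonded to C3 on one side and to N4 on the other.

As drawn, from left to right, this step is a retro-Diels-Alder loss of dinitrogen from a 3,6-dihydropyridazine to a diene.

Now read the changes off the two sides. Two bonds break: C7-N4 and C5-N1. C7-C3 rises to a double bond, and so does C9-C5, while C3-C9 drops to a single bond. N1-N4 ends up as the triple bond of the departing dinitrogen.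

The saddle point and the minima on both sides were optimised at B3LYP-D3(BJ)/def2-SVP, and every other level here is a single point on those geometries. That leaves three questions for you. How high is the barrier at the geometry's own level? What does each of the other levels give? And how far, and in which direction, does each one lie from the first?

Let us take them in turn, and for the energies, what follows is electronic energy at B3LYP-D3(BJ)/def2-SVP in the gas phase wherever nothing else is named, with each barrier counted from the reactant at its lowest located minimum. The calculation finds a barrier of 9.4 kcal/mol in electronic energy above the reactant at its lowest located minimum at B3LYP-D3(BJ)/def2-SVP in the gas phase. Take next the level that differs from it in the basis set alone: its single point gives a barrier of 8.3 kcal/mol in electronic energy above the reactant at its lowest located minimum at B3LYP-D3(BJ)/6-31G(d)//B3LYP-D3(BJ)/def2-SVP in the gas phase. A different functional with a different basis set comes next, with a barrier of 12.1 kcal/mol in electronic energy above the reactant at its lowest located minimum at PBE0-D3(BJ)/def2-TZVP//B3LYP-D3(BJ)/def2-SVP in the gas phase. A third functional on that same basis set closes the series, with a barrier of 13.8 kcal/mol in electronic energy above the reactant at its lowest located minimum at ωB97M-V/def2-TZVP//B3LYP-D3(BJ)/def2-SVP in the gas phase.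

Now turn to the two ends of the step, the ring on one side and the open-chain diene plus dinitrogen on the other. The geometry's own level has a reaction energy in electronic energy between the separate, relaxed molecules of the two sides at B3LYP-D3(BJ)/def2-SVP in the gas phase that comes to -34.1 kcal/mol. The basis-set partner gives a reaction energy in electronic energy between the separate, relaxed molecules of the two sides at B3LYP-D3(BJ)/6-31G(d)//B3LYP-D3(BJ)/def2-SVP in the gas phase that comes to -32.8 kcal/mol. The next single point gives a reaction energy in electronic energy between the separate, relaxed molecules of the two sides at PBE0-D3(BJ)/def2-TZVP//B3LYP-D3(BJ)/def2-SVP in the gas phase that comes to -30.8 kcal/mol. The last one gives a reaction energy in electronic energy between the separate, relaxed molecules of the two sides at ωB97M-V/def2-TZVP//B3LYP-D3(BJ)/def2-SVP in the gas phase that comes to -38.0 kcal/mol.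

Back to the barrier, for your third question, taking the levels in the same order. To begin with, set against B3LYP-D3(BJ)/def2-SVP, B3LYP-D3(BJ)/6-31G(d)//B3LYP-D3(BJ)/def2-SVP lowers the barrier, counted from the reactant at its lowest located minimum, by 1.1 kcal/mol, both in electronic energy in the gas phase. Next, set against B3LYP-D3(BJ)/def2-SVP, PBE0-D3(BJ)/def2-TZVP//B3LYP-D3(BJ)/def2-SVP raises the barrier, counted from the reactant at its lowest located minimum, by 2.8 kcal/mol, both in electronic energy in the gas phase. Finally, set against B3LYP-D3(BJ)/def2-SVP, ωB97M-V/def2-TZVP//B3LYP-D3(BJ)/def2-SVP raises the barrier, counted from the reactant at its lowest located minimum, by 4.4 kcal/mol, both in electronic energy in the gas phase.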